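In `C[C:5]1(C)[C:8](=O)[O:7][C@@H:6]1c1ccccc1Cl>>C[C:5](C)=[CH:6]c1ccccc1Cl.O=[C:8]=[O:7]`, two bonds have to break, C5-C8 and C6-O7; C5-C6 rises to a double bond, and O7-C8 rises to a double bond. The step drawn here, read from left to right, is a loss of carbon dioxide from a beta-lactone ([2+2] cycloreversion to an alkene). The reactant is a four-membered ring of C5, C8, O7 and C6, closed through a single oxygen atom. C8 is the carbonyl carbon of the ring and carries a second oxygen outside it. C5 bears two methyl groups. C6 bears one hydrogen and a phenyl ring with a chlorine at an ortho position, and it is the one stereocentre of the drawing. One product is an alkene with three carbon substituents: two methyl groups at C5 and the chlorinated aryl group at C6, whose hydrogen completes the set. The two methyl groups at C5 are identical, so the double bond has no cis and trans forms, and C6 is trigonal in this product. The other product is carbon dioxide, a linear molecule in which C8 is double-bonded to O7 and to the former carbonyl oxygen. The level is B3LYP-D3(BJ)/def2-SVP throughout, and the kind of energy is electronic; barriers are heights above the reactant at its lowest located minimum; a solvent model enters by single points alone, on the geometries optimised in the gas phase. For this step the calculation gives a barrier of 40.3 kcal/mol in the gas phase and of 35.9 kcal/mol in a conductor-like polarizable continuum model of acetonitrile: the change of medium shifts the barrier by -4.4 kcal/mol. Across the 172 steps counted in this class, the shift of the barrier has -4.1 kcal/mol as its median and -6.8 kcal/mol to -0.6 kcal/mol as the span of eight in ten; this step, itself counted, lies within that span. When a further step of the class is taken up, to get the barrier in the conductor-like model of acetonitrile, take 4.1 kcal/mol off the one in the gas phase, plus or minus 3.5 kcal/mol, the farthest that the span runs from its median; the margin tells how well the one medium's barrier can stand in for the other's, nothing on the continuum model's accuracy; the margin of this class is larger than half of its median shift (3.5 kcal/mol against 4.1 kcal/mol): in eight of ten counted steps the barrier shifts the same way, by -6.8 kcal/mol at one end and -0.6 kcal/mol at the other. Taking this step as the case, 40.3 kcal/mol less 4.1 kcal/mol is 36.2 kcal/mol, and the calculation in the conductor-like model of acetonitrile has 35.9 kcal/mol; the two lie 0.3 kcal/mol apart, inside the margin; the barrier in the gas phase, left as it is, lies 4.4 kcal/mol from the value computed in the conductor-like model of acetonitrile.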